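Structures first. In `O=C1CC[N+:9](=[CH2:4])[N-:1]1`, C4 is a methylene end bonded to N9 by a double bond. N9 carries the positive charge. N1 carries the negative charge and sits next to the ring's carbonyl group. N9 and N1 are bonded to each other. This partner's ring has five atoms: two nitrogens and three carbons, one of them the carbonyl carbon. In `C[CH:3]=[O:2]`, C3 is the carbonyl carbon. It holds a methyl group and a hydrogen, and O2 is double-bonded to it. The product as drawn is `C[C@H:3]1[CH2:4][N:9]2CCC(=O)[N:1]2[O:2]1`. Two bonds form: C4-C3 and N1-O2. C4-N9 drops to a single bond, and C3-O2 drops to a single bond. The methyl group stays on C3. The new ring runs through C3, C4, N9, N1 and O2. N9 and N1 carry no formal charge in the product as drawn.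

As drawn, from left to right, this step is a 1,3-dipolar cycloaddition of an azomethine imine to a carbonyl group. This way round is computed here as a rival to the other one; whether partners of these two kinds take it in an experiment is not said here.

The transition state I follow is the exo one. I have three things to settle: the height of the barrier, the place of the transition state, and the sequence of the two new bonds. I fix the terms now. The level is B3LYP-D3(BJ)/def2-SVP in the gas phase and the energies are given in electronic energy, unless something else is named; a barrier is counted from the complex of the two partners. By bond order is meant the Wiberg bond order in the IAO basis, by charge the IAO charge.

I look at the pairs C4 and C3, N1 and O2. 2% into the stretch of the path in which the bonds change, the electronic energy at B3LYP-D3(BJ)/def2-SVP in the gas phase stands at 10.9 kcal/mol above the complex of the two partners; C4-C3 is 2.62 Å long (bond order 0.07), N1-O2 is 2.58 Å long (0.03).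

How high is the barrier? The calculation gives a 27.7 kcal/mol barrier in electronic energy above the complex of the two partners at B3LYP-D3(BJ)/def2-SVP in the gas phase. Beside it stands a 29.1 kcal/mol barrier in electronic energy above the complex of the two partners at ωB97M-V/def2-TZVP//B3LYP-D3(BJ)/def2-SVP in the gas phase.

Where does the transition state lie? The transition state lies at 58% of the stretch of the path in which the bonds change. How far have the bond changes come there? Judged by how far the bond changes have come at the transition state, 54% on average (under 40% early, over 60% late), the transition state is central; the per cent of the stretch says where it lies on the way, which is another measure. Which of C4-C3 and N1-O2 has come further at the transition state? At the transition state, N1-O2 is less advanced than C4-C3.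

Do C4-C3 and N1-O2 change together or one after the other? Along the path N1-O2 lags behind C4-C3. The path runs in one stage. When is each of them half changed? C4-C3 is half changed at 47% of the stretch of the path in which the bonds change, and N1-O2 is half changed at 70% of that stretch.

I return to the pairs C4 and C3, N1 and O2. 74% into the stretch of the path in which the bonds change, the electronic energy at B3LYP-D3(BJ)/def2-SVP in the gas phase stands at 26.9 kcal/mol above the complex of the two partners; C4-C3 is 1.64 Å long (bond order 0.83), N1-O2 is 1.97 Å long (0.46). Here, the point at 74% of that stretch is not the path's end: its energy stands 3.7 kcal/mol above the minimum at the product end of the path. The step has a reaction energy in electronic energy between the minima at the two ends of the path at B3LYP-D3(BJ)/def2-SVP in the gas phase that comes to 23.2 kcal/mol. B3LYP-D3(BJ)/def2-SVP puts this step's reaction energy too high: on the same geometries ωB97M-V/def2-TZVP gives +16.1 kcal/mol.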